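The bonds to be made and broken, named by their atom labels, are read from the step as drawn: `C[C:2]#[N+:3][CH2-:5].CO/[CH:4]=[CH:8]/[N+](=O)[O-]>>CO[C@H:4]1[C:2](C)=[N:3][CH2:5][C@@H:8]1[N+](=O)[O-]`. As drawn, from left to right, this step is a 1,3-dipolar cycloaddition of a nitrile ylide to an alkene. C2-C4 and C5-C8 are the two new bonds, both between carbon atoms, and each runs from the ylide to the alkene. No connection between two atoms is lost as drawn: every non-hydrogen atom of the two reactants stands in the one product. What gives way is bond multiplicity. C4-C8 drops to a single bond, and the carbon-nitrogen triple bond at C2 is drawn as a carbon-nitrogen double bond on the product side. The ylide presents three atoms in a row, C2, N3 and C5. C2 bears a methyl group, N3 carries the formal positive charge, and C5 is a methylene end with the formal negative charge. The alkene has a methoxy group on C4 and a nitro group on C8, one hydrogen on each of these carbons, and the two groups are drawn trans across the double bond. The product is a five-membered ring containing C2, N3, C5, C8 and C4, an imine in which N3 and C5 have no formal charge. C4 and C8 are each drawn there as a stereocentre with a defined configuration. Everything here is at B3LYP-D3(BJ)/def2-SVP in the gas phase, the geometries and harmonic frequencies too; throughout this class two molecules become one; a reaction energy here is the product side's energy less the reactant side's, taken between the separate, relaxed molecules of the two sides; each species counts as an ideal gas at 1 atm, 298.15 K. This step's reaction energy: -66.8 kcal/mol in electronic energy, -48.5 kcal/mol in free energy; the correction is +18.3 kcal/mol. +14.4 kcal/mol is the entropy term by itself: two freely moving molecules have become one, which trades translation and rotation for vibration; zero-point energy and thermal enthalpy make up the other +3.9 kcal/mol of the correction. For the 22,021 computed steps of whatever class in which two molecules become one, the largest with 28 non-hydrogen atoms, the middle one of the corrections is +18.1 kcal/mol; four in five stay between +16.1 kcal/mol and +19.7 kcal/mol; so a step of no known class is estimated by its electronic reaction energy plus 18.1 kcal/mol, with 2.0 kcal/mol as the margin. The margin is too narrow for some kinds of joining, though, whose correction is only about 15 kcal/mol. In this class by itself 262 steps are counted: a median correction of +19.4 kcal/mol, with four in five from +18.3 kcal/mol to +20.3 kcal/mol; this step lies at the lower end of that range. The reaction energy in free energy of a further step of this class is estimated by its electronic reaction energy plus 19.4 kcal/mol, the margin being 1.1 kcal/mol, that range's farthest reach from its median; the two margins come from how far the corrections scatter; the error of the level itself is in neither. On this step the coarser rule gives -48.7 kcal/mol against -48.5 kcal/mol computed: 0.2 kcal/mol apart, inside the coarser rule's margin of 2.0 kcal/mol. By the class's rule the estimate is -66.8 kcal/mol plus 19.4 kcal/mol, or -47.4 kcal/mol: a gap of 1.1 kcal/mol to the computed -48.5 kcal/mol, inside that rule's margin of 1.1 kcal/mol; the nearer estimate is the coarser one. With the geometries unchanged, a better level, ωB97M-V/def2-TZVP, gives this step an electronic reaction energy of -74.7 kcal/mol.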